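Student: How high is the barrier when these two small molecules trade a hydrogen and join through a new carbon-carbon bond, and what does the transition state look like?

Tutor: Begin with what the forecaster had in hand: the structures, the list of bonds that change, the level, the medium and the question itself. It had no energy, no distance and no bond order from the calculation. The reaction as drawn is `[H]/[N:8]=[CH:9]/N.C/[CH:7]=[N:6]/[CH2:3]C>>C[CH:7](/[N:6]=[CH:3]\C)[CH:9](N)[NH2:8]`. Here partner A is `[H]/[N:8]=[CH:9]/N`, which bears N8 and C9, and partner B is `C/[CH:7]=[N:6]/[CH2:3]C`, which bears C3, H3, N6 and C7.

Read the drawing atom by atom. In partner B, C7 carries a methyl group and is doubly bonded to N6. N6 is singly bonded to C3, and C3 carries H3 and a methyl group. In partner A, N8 is doubly bonded to C9, and C9 carries an amino group. Now look across the arrow. Two bonds form, C9-C7 and N8-H3, and one breaks, C3-H3. C9-N8 drops to a single bond, C7-N6 drops to a single bond, and C3-N6 rises to a double bond. The atoms C9, N8, H3, C3, N6 and C7 make up the ring of six that reacts.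

The forecaster reasoned that this would be an ene-type process, with partner B as the ene component and partner A as the enophile. It reasoned that H3 on C3 would occupy the place of an allylic hydrogen in a classical ene reaction. The forecaster pictured one concerted motion through a cyclic transition state. The forecaster argued that two strong bonds would have to be reorganized at once without strong donor-acceptor complementarity. It reasoned that the amino group on C9 would weaken partner A as an acceptor. Partner B was thought to be only moderately nucleophilic at C7, probably a mistaken premise, since the carbon of a simple imine is its electrophilic end. The forecaster inferred from these points a barrier above that of typical hydrogen-atom transfers. For the geometry, the forecaster pictured C9-C7 as forming but still long. It pictured H3 as about midway in its transfer to N8. The forecaster judged bond formation and bond cleavage to be partial and roughly balanced, and it concluded that the transition state would be central.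

Now to the calculation. What follows is electronic energy at M06-2X/def2-TZVP on geometries from B3LYP-D3(BJ)/def2-SVP in the gas phase wherever nothing else is named, with each barrier counted from the separated molecules.

How high is the climb? The calculation gives a 39.7 kcal/mol barrier in electronic energy above the separated molecules at M06-2X/def2-TZVP//B3LYP-D3(BJ)/def2-SVP in the gas phase. The blind forecast of 37.0 kcal/mol for the barrier in electronic energy above the separated molecules at M06-2X/def2-TZVP//B3LYP-D3(BJ)/def2-SVP in the gas phase lies 2.7 kcal/mol under the calculated value.

Next comes the geometry of the saddle point, starting with the new carbon-carbon bond. The computed path has C9-C7 at 1.56 Å at the product end of the path and C9-C7 at 2.43 Å at the transition state. The forecast of 2.15 Å for C9-C7 is 0.28 Å shorter than the calculated value.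

The other new bond is the one that receives the hydrogen, and for it the path has N8-H3 at 1.02 Å at the product end of the path and N8-H3 at 1.16 Å at the transition state. The forecast of 1.35 Å for N8-H3 is 0.19 Å longer than the calculated value.

The one bond that breaks starts from C3-H3 at 1.10 Å at the reactant end of the path and stands at C3-H3 at 1.59 Å at the transition state.

What moves at the saddle point? The optimised structure has a single imaginary frequency of 745i cm-1. H3 takes part in that motion through two bonds: of the stretching of the three forming and breaking bonds in the imaginary mode, C3-H3 makes up 64%, and of the stretching of the three forming and breaking bonds in the imaginary mode, N8-H3 makes up 31%. For the carbon-carbon bond, of the stretching of the three forming and breaking bonds in the imaginary mode, C9-C7 makes up 5%.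

How far has each bond come, and what has happened to the charges? Charges are IAO charges and bond orders are Wiberg bond orders in the IAO basis, at B3LYP-D3(BJ)/def2-SVP. The migrating hydrogen has H3 with a charge of 0.15 e at the reactant end of the path and H3 with a charge of 0.22 e at the transition state. The nitrogen that receives it has N8 with a charge of -0.52 e at the reactant end of the path and N8 with a charge of -0.45 e at the transition state.

The three bonds that form or break show a C9-C7 bond order of 0.25, an N8-H3 bond order of 0.63 and a C3-H3 bond order of 0.26. The three bonds between heavy atoms in the shifting framework show a C9-N8 bond order of 1.39, a C3-N6 bond order of 1.38 and a C7-N6 bond order of 1.55.

Set those bond orders against their end points. C9-C7 has covered 27% of the way to its product bond order, while N8-H3 has covered 67% of the way to its product bond order. For the breaking bond, C3-H3 has covered 72% of the way to its product bond order. H3 is thus further along in its transfer to N8 than the roughly midway position the forecaster pictured. Across the set, the three forming and breaking bonds have made 55% of their change in bond order on average. On the look of the transition state, the blind forecast that the transition state would be central holds: the saddle point is central.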